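How far does the barrier of this step differ from one level of theory to the next?

Start with the ring of atoms in which the bonds change, and trace it in the reaction as drawn: `C1CC(/[CH:9]=[S+:5]/[O-:6])C1.C[C:4]#[C:1]Br>>C[C:4]1=[C:1](Br)[O:6][S:5][C@@H:9]1C1CCC1`. At the saddle point the reacting atoms form a ring of five: C9, S5, O6, C1 and C4.

The step drawn here, read from left to right, is a 1,3-dipolar cycloaddition of a sulfine (a thiocarbonyl oxide) to an alkyne.

Look at the two partners in turn. In `[O-:6]/[S+:5]=[CH:9]/C1CCC1`, C9 carries the cyclobutyl group and a hydrogen and is double-bonded to S5, which bears the formal plus charge; O6 sits on S5 with the formal minus charge. In `C[C:4]#[C:1]Br`, C4 carries the methyl group, C1 carries the bromine, and the two are joined by a triple bond. Two bonds form: C9-C4 and O6-C1. C9-S5 drops to a single bond, and C4-C1 drops to a double bond.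

The saddle point and the minima on both sides were optimised at B3LYP-D3(BJ)/def2-SVP. The levels B3LYP/def2-SVP and ωB97X-D/def2-TZVP are single points on those same structures. That leaves three questions open. What does the dispersion term do to the barrier? What does going to ωB97X-D/def2-TZVP do to it? And how high is the barrier at each level?

Unless something else is named, an energy here is an electronic energy at B3LYP-D3(BJ)/def2-SVP in the gas phase, and a barrier is counted from the separated molecules.

Take the dispersion term of the geometry's own level. At B3LYP-D3(BJ)/def2-SVP, in electronic energy, the D3(BJ) dispersion term lowers the barrier, counted from the separated molecules, by 9.0 kcal/mol.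

Now change the functional and the basis set at once. Going from B3LYP-D3(BJ)/def2-SVP to ωB97X-D/def2-TZVP//B3LYP-D3(BJ)/def2-SVP, in electronic energy in the gas phase, raises the barrier, counted from the separated molecules, by 13.0 kcal/mol.

With both shifts in hand, we can turn to the barriers themselves. Keeping the structures of the saddle point and of the minima on both sides as B3LYP-D3(BJ)/def2-SVP gave them, the barrier in electronic energy above the separated molecules in the gas phase is 14.3 kcal/mol at B3LYP-D3(BJ)/def2-SVP, 23.3 kcal/mol at B3LYP/def2-SVP and 27.3 kcal/mol at ωB97X-D/def2-TZVP.

What about the product side of the step, with its two new bonds in place? The calculation has a reaction energy in electronic energy between the separate, relaxed molecules of the two sides at B3LYP-D3(BJ)/def2-SVP in the gas phase that comes to -67.1 kcal/mol. Next comes a reaction energy in electronic energy between the separate, relaxed molecules of the two sides at B3LYP/def2-SVP//B3LYP-D3(BJ)/def2-SVP in the gas phase that comes to -57.3 kcal/mol. The third entry is a reaction energy in electronic energy between the separate, relaxed molecules of the two sides at ωB97X-D/def2-TZVP//B3LYP-D3(BJ)/def2-SVP in the gas phase that comes to -52.0 kcal/mol.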